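Question: for the addition of `[O-:4][N+:3]#[C:7]Br` to `[CH2:1]=[C:5](SC)C(=O)OC`, which bonds change, and how does the computed barrier depend on the level of theory at which the energy is evaluated?

Two bonds have to be made. C7-C5 forms between the carbon that bears the bromine and the alkene carbon that bears both the methylthio group and the ester group. O4-C1 forms between the oxide oxygen and the methylene end of the alkene. As drawn, C7-N3 drops to a double bond and C5-C1 drops to a single bond. No bond is broken outright. The labelled equation is `Br[C:7]#[N+:3][O-:4].COC(=O)[C:5](SC)=[CH2:1]>>COC(=O)[C@:5]1(SC)[C:7](Br)=[N:3][O:4][CH2:1]1`. The product `COC(=O)[C@@:5]1(SC)[CH2:1][O:4][N:3]=[C:7]1Br` holds a ring of five members, in which C5 has become a stereocentre with four different neighbours.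

At the saddle point the reacting atoms C7, N3, O4, C1 and C5 form a ring of five atoms, and the ester carbonyl group is s-cis to the reacting C5-C1 double bond. The saddle point and the minima on both sides were optimised at B3LYP-D3(BJ)/def2-SVP in the gas phase. Each further level enters as a single point on those structures.

What remains open is the height of the barrier. How high is it at the level of the geometries? What does the change to each of the two other levels do to it? An energy needs a convention, which is stated once: barriers are counted from the separated molecules; unless something else is named they are given in electronic energy, in the gas phase, at B3LYP-D3(BJ)/def2-SVP.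

The shifts come before the absolute values, beginning with the level that keeps the basis set of the geometries. The calculation finds that in electronic energy in the gas phase, the change from B3LYP-D3(BJ)/def2-SVP to B3LYP/def2-SVP//B3LYP-D3(BJ)/def2-SVP raises the barrier, counted from the separated molecules, by 9.9 kcal/mol. For the level with the other basis set, in electronic energy in the gas phase, the change from B3LYP-D3(BJ)/def2-SVP to PBE0-D3(BJ)/def2-TZVP//B3LYP-D3(BJ)/def2-SVP raises the barrier, counted from the separated molecules, by 3.5 kcal/mol.

The barriers themselves can now be set side by side: on the geometries optimised at B3LYP-D3(BJ)/def2-SVP, the saddle point's and those of the minima on both sides, the barrier in electronic energy above the separated molecules in the gas phase comes to 6.2 kcal/mol at B3LYP-D3(BJ)/def2-SVP, 16.1 kcal/mol at B3LYP/def2-SVP and 9.7 kcal/mol at PBE0-D3(BJ)/def2-TZVP.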